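Notes to self on the fork between the diazo compound `Clc1ccc([CH:8]=[N+:3]=[N-:4])cc1` and the bromoalkyne `C[C:7]#[C:6]Br`. Start with what sits where. In the diazo compound, C8 carries one hydrogen and the chlorophenyl ring and is bonded to N3; N3 has the formal positive charge and N4, at the end of the chain, the formal negative one. In the alkyne, C6 carries the bromine and C7 carries the methyl group. The two ends of each molecule are different, so there are two ways to put them against each other.

On the bromo-bearing carbon at nitrogen path, C8-C7 forms and N4-C6 forms, which gives `C[C:7]1=[C:6](Br)[N:4]=[N:3][C@H:8]1c1ccc(Cl)cc1`. On the bromo-bearing carbon at carbon path, C8-C6 forms and N4-C7 forms, which gives `C[C:7]1=[C:6](Br)[C@@H:8](c2ccc(Cl)cc2)[N:3]=[N:4]1`. Either way a five-membered ring comes out, with bromine and methyl on neighbouring ring carbons; what changes is whether bromine ends up next to the nitrogen or next to the carbon that holds the aryl group. In both cases the reacting atoms form a ring of five atoms at the saddle point.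

Questions to keep open: how long are the new bonds at each saddle point, how far along are they, how evenly do the changes run, and how high is each barrier?

Geometry of the nitrogen-side path to begin with. The optimised saddle point shows 2.33 Å for C8-C7 and 2.27 Å for N4-C6 at the transition state of the bromo-bearing carbon at nitrogen path. For anything about progress, bond orders are Wiberg bond orders in the IAO basis, at B3LYP-D3(BJ)/def2-SVP. With that convention, on average the two forming bonds stand at 25% of their change in bond order at the transition state of the bromo-bearing carbon at nitrogen path, and the same structure has a synchronicity of 0.94 at the transition state of the bromo-bearing carbon at nitrogen path.

Now the other orientation. Its saddle point has 2.28 Å for C8-C6 and 2.35 Å for N4-C7 at the transition state of the bromo-bearing carbon at carbon path. Here on average the two forming bonds stand at 24% of their change in bond order, with a synchronicity of 0.87 at the transition state of the bromo-bearing carbon at carbon path.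

Where do these structures lie along the way from reactants to product? In the calculation, the transition state is early in both paths.

Energies next, and the convention needs fixing once: the level is ωB97M-V/def2-TZVP//B3LYP-D3(BJ)/def2-SVP in the gas phase and the energies are given in electronic energy, unless something else is named; a barrier is counted from the separated molecules. How high is each barrier from the common zero? The computed result is that from the bromo-bearing carbon at carbon path to the bromo-bearing carbon at nitrogen path the barrier in electronic energy above the separated molecules at ωB97M-V/def2-TZVP//B3LYP-D3(BJ)/def2-SVP in the gas phase goes up by 1.3 kcal/mol, from 16.0 kcal/mol to 17.3 kcal/mol. As for the verdict, the bromo-bearing carbon at carbon path is favoured over the bromo-bearing carbon at nitrogen path, of the paths computed.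

What sets the two saddle points apart? Progress of the new bonds: the mean share of their change in bond order that the two forming bonds have made at the transition state of the bromo-bearing carbon at carbon path, 24%, and that at the transition state of the bromo-bearing carbon at nitrogen path, 25%, are about the same. Evenness of the bond changes: the synchronicity at the transition state of the bromo-bearing carbon at carbon path, 0.87, is smaller than that at the transition state of the bromo-bearing carbon at nitrogen path, 0.94. Do the products differ in energy? According to the calculation, the reaction energy in electronic energy between the separate, relaxed molecules of the two sides at ωB97M-V/def2-TZVP//B3LYP-D3(BJ)/def2-SVP in the gas phase on the bromo-bearing carbon at carbon path, -58.0 kcal/mol, and that on the bromo-bearing carbon at nitrogen path, -57.3 kcal/mol, are about the same. Last check for myself, the barriers at the level of the geometries: the barrier in electronic energy above the separated molecules at B3LYP-D3(BJ)/def2-SVP in the gas phase on the bromo-bearing carbon at carbon path, 12.2 kcal/mol, is lower than that on the bromo-bearing carbon at nitrogen path, 14.1 kcal/mol.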